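Which four paths open up when a chlorine-bearing diene meets a fluorine-bearing aldehyde, and how high is each barrier?

Good question, and the drawings are the place to begin. The diene is `Cl[C:4]([CH:3]=[CH2:6])=[CH2:7]`. Its chlorine stands on C4, and C4 also holds the methylene end C7; C3 stands next to C4 and holds the other methylene end, C6. The aldehyde is `FC[CH:2]=[O:8]`. Its carbon C2 bears the fluoromethyl group and is double-bonded to O8.

Each end of the diene can bond to either atom of the carbonyl, so the two molecules can pair up in two ways. In the meta pairing, drawn as `Cl[C:4]([CH:3]=[CH2:6])=[CH2:7].FC[CH:2]=[O:8]>>FC[C@@H:2]1[CH2:7][C:4](Cl)=[CH:3][CH2:6][O:8]1`, C7-C2 forms and C6-O8 forms. In the para pairing, drawn as `Cl[C:4]([CH:3]=[CH2:6])=[CH2:7].FC[CH:2]=[O:8]>>FC[C@H:2]1[CH2:6][CH:3]=[C:4](Cl)[CH2:7][O:8]1`, C6-C2 forms and C7-O8 forms. Either pairing gives a product with a ring of six atoms. In both, C2-O8 drops to a single bond, C7-C4 and C3-C6 each drop to a single bond, and C4-C3 rises to a double bond. Each pairing comes in an endo and an exo form. The four paths are named endo meta, exo meta, endo para and exo para.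

What would one expect from the structures alone? The forecaster reasoned that the chlorine on C4 would donate through its lone pairs and make C7 the more nucleophilic end of the diene. The forecaster thought that C2 would be the electrophilic end of the carbonyl and O8 its nucleophilic end. The forecaster argued that the matching pairing would then be C7 with C2 and C6 with O8. The forecaster expected that both meta paths would have barriers below both para paths, and that this gap would exceed the gap between endo and exo. The forecaster judged that a fluoromethyl group would offer no extended pi system, and that exo should lie slightly below endo at each pairing. The forecaster expected that the barriers would rise from exo meta through endo meta and exo para to endo para.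

The level is ωB97M-V/def2-TZVP//B3LYP-D3(BJ)/def2-SVP in the gas phase, the energies are given in electronic energy and a barrier is counted from the separated molecules, unless something else is named. The blind forecast that the barriers would rise in the order the exo meta path, the endo meta path, the exo para path and the endo para path does not hold: in rising order of the barrier in electronic energy above the separated molecules at ωB97M-V/def2-TZVP//B3LYP-D3(BJ)/def2-SVP in the gas phase: the endo meta path, 21.2 kcal/mol; the exo meta path, 22.9 kcal/mol, and the endo para path, 23.8 kcal/mol, about the same; the exo para path, 25.7 kcal/mol.

Now let us follow the paths to their saddle points. Charges are IAO charges and bond orders are Wiberg bond orders in the IAO basis, at B3LYP-D3(BJ)/def2-SVP.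

Take the two meta paths. C7-C2 stands at 47% of its change in bond order at the transition state of the endo meta path, and C6-O8 stands at 33% of its change in bond order. The transition state of the endo meta path is central. The carbonyl atoms there carry a charge of 0.16 e on C2 at the transition state of the endo meta path and a charge of -0.45 e on O8. Its exo partner shows a related picture in its own numbers: C7-C2 stands at 48% of its change in bond order at the transition state of the exo meta path, and C6-O8 stands at 32% of its change in bond order. At the transition state of the exo meta path, C7-C2 is further along than C6-O8, and the transition state of the exo meta path is early.

The para paths come next. C6-C2 stands at 46% of its change in bond order at the transition state of the endo para path, and C7-O8 stands at 37% of its change in bond order. The transition state of the endo para path is central. Its carbonyl atoms carry a charge of 0.15 e on C2 at the transition state of the endo para path and a charge of -0.44 e on O8. For the exo form of this pairing, C6-C2 stands at 45% of its change in bond order at the transition state of the exo para path, and C7-O8 stands at 36% of its change in bond order. The transition state of the exo para path is central.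

Back to the energies. The two meta paths make the same bonds. The endo meta path is favoured over the exo meta path, of the paths computed, and the barrier in electronic energy above the separated molecules at ωB97M-V/def2-TZVP//B3LYP-D3(BJ)/def2-SVP in the gas phase of the endo meta path lies 1.7 kcal/mol below that of the exo meta path. Across the two endo paths, the barrier in electronic energy above the separated molecules at ωB97M-V/def2-TZVP//B3LYP-D3(BJ)/def2-SVP in the gas phase of the endo meta path lies 2.6 kcal/mol below that of the endo para path.

Now the ring-closed products. In rising order of the reaction energy in electronic energy between the separate, relaxed molecules of the two sides at ωB97M-V/def2-TZVP//B3LYP-D3(BJ)/def2-SVP in the gas phase: the endo meta path, -30.8 kcal/mol, and the exo meta path, -30.8 kcal/mol, and the endo para path, -30.5 kcal/mol, and the exo para path, -30.5 kcal/mol, about the same.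

One more pair of numbers completes the answer. The calculation has a barrier of 15.0 kcal/mol in electronic energy above the separated molecules at B3LYP-D3(BJ)/def2-SVP in the gas phase on the endo meta path. Beside it stands a barrier of 17.0 kcal/mol in electronic energy above the separated molecules at B3LYP-D3(BJ)/def2-SVP in the gas phase on the exo meta path.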